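Two starting structures open this case: `N[O:3][CH:11]1NO[C:8](=O)[O:9]1` for the first reaction and `c1n[nH][c:4](=[O:5])[nH:1]1` for the second reaction. The first structure is a five-membered ring built from two carbons, two oxygens and one nitrogen. One ring carbon, C8, carries a carbonyl oxygen outside the ring and stands between two ring oxygens, one of them O9. The other ring carbon, C11, stands between O9 and the ring nitrogen; it bears one hydrogen and, outside the ring, an aminooxy group attached through O3. The terminal nitrogen of that group carries two hydrogens, and the ring nitrogen carries one. Counted off the drawing, the molecule has four bonds to hydrogen, three on nitrogen and one on carbon.

The second structure is also a five-membered ring, here with two carbons and three nitrogens. C4 carries O5 as a carbonyl oxygen outside the ring and stands between two ring nitrogens, N1 and an unlabelled one, each with a hydrogen of its own. The hydrogen on N1 is H1. The remaining ring carbon bears one hydrogen and is bonded to N1 on one side and to a nitrogen that carries no hydrogen on the other. Three bonds to hydrogen can be counted here, two on nitrogen and one on carbon.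

The first reaction ends at `N[O:3][C:8](=O)ON[CH:11]=[O:9]`, an open chain with no ring left. Which bonds have to change to get from the ring to that chain? C8-O3 forms, a new bond from the carbonyl carbon to the oxygen of the aminooxy group. C11-O3 breaks, and the group has left its old carbon. C8-O9 breaks, and that opens the ring. C11-O9 rises to a double bond. C8 carries three oxygens at the start and three at the end, with O3 in the place of O9. C11 keeps its hydrogen and its nitrogen and ends as a formyl carbon, with O9 as its carbonyl oxygen. Read along the chain, the amino group stands on O3, O3 on C8, and C8 on the oxygen that once belonged to the ring; that oxygen is bonded to the nitrogen, and the nitrogen carries the formyl group. The four bonds to hydrogen are all still there, the one on C11 included, and none of them is among the bonds that change. What the end has that the start lacked is a formyl group and a chain in place of a ring.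

The second reaction ends at `c1n[nH][c+:4]([OH:5])[n-:1]1`, and here the ring is still there, with the same five atoms in the same sequence. The former H1 now stands on O5, and N1 has no hydrogen. O5-H1 forms and N1-H1 breaks, with the hydrogen passing between two atoms that are both bonded to C4. O5-C4 drops to a single bond. The end structure is drawn with formal charges that the start lacks, a plus on C4 and a minus on N1, and the molecule remains neutral overall. Three bonds to hydrogen stand at the end as well: one on carbon, one on nitrogen, one on oxygen. What is new is a hydroxy group on C4 and the pair of opposite charges in the ring.

Side by side, the two reactions share a form. Each turns one molecule into an isomer of it, and each starts from a five-membered ring with a carbonyl group on a ring carbon between two ring heteroatoms. In each, the reacting atoms form a ring of four atoms at the transition state. For the ring opening, those four are C8, O3, C11 and O9. For the hydrogen shift, they are C4, O5, H1 and N1. The differences are many. One ring is lost and the other kept; a group of two heavy atoms changes carbon in the first reaction, a single hydrogen changes atom in the second. The first structure holds eight atoms other than hydrogen, four of them oxygen; the second holds six, three of them nitrogen. Formal charges appear only in the second reaction's end structure.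

Taken across the two drawings, the changing bonds sort the pair plainly: one or more of the bonds that form or break in the second reaction end at a hydrogen atom, in the first reaction none does; both start from one molecule and end as one; the two are paired because their electronic barriers lie within 5.0 kcal/mol, their heavy atoms within three, they share no molecule and are not of one class. The reacting atoms themselves are carbon and oxygen alone in the ring opening, and carbon, oxygen, nitrogen and hydrogen in the hydrogen shift.

All barriers here stand at ωB97M-V/def2-TZVP on geometries from B3LYP-D3(BJ)/def2-SVP in the gas phase; each barrier is counted from the minimum at the reactant end of the path. Temperature 298.15 K; zero-point and thermal terms from a frequency calculation at B3LYP-D3(BJ)/def2-SVP. The first reaction's barrier in kcal/mol: electronic energy 56.6; with zero-point energy 54.5; enthalpy 54.3; free energy (harmonic, 1 atm) 55.3; free energy (low modes after Grimme, 1 M) 55.1. The second reaction's barrier in kcal/mol: electronic energy 52.7; with zero-point energy 49.4; enthalpy 49.3; free energy (harmonic, 1 atm) 49.5; free energy (low modes after Grimme, 1 M) 49.5.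

Both drawings have a single structure on either side of the arrow. From 1 atm to 1 M neither free-energy barrier moves: in each reaction one species becomes one saddle point. The low modes' treatment after Grimme moves the first reaction's barrier by -0.2 and the second's by 0.0 kcal/mol in the last step, apart from the standard state.

The first reaction's barrier is the higher in both: by 3.9 kcal/mol in electronic energy and by 5.6 kcal/mol in free energy (low modes after Grimme, 1 M), a gap wider by 1.7 kcal/mol. Step by step, the first reaction's barrier less the second's changes by +1.2 with zero-point energy, by -0.1 on the way to enthalpy, by +0.8 on the way to free energy and by -0.2 kcal/mol in the last step: together +1.7 kcal/mol, from +3.9 kcal/mol in electronic energy to +5.6 kcal/mol in free energy (low modes after Grimme, 1 M); a plus raises the first reaction's barrier against the second's. No other step moves the gap as far as zero-point energy does; among pairs of this kind (a hydrogen at the changing bonds in one reaction alone; both from one molecule to one) drawn as this one is, computed alike, in which one step leads at all, it is that step in 74 of every 100. With zero-point energy the second reaction's barrier changes by -3.3 and the first reaction's by -2.1 kcal/mol: the lower step, by 1.2 kcal/mol, is the second reaction's.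

N1-H1 breaks in the second reaction, and as drawn it sits on the ring nitrogen bonded to C4, the carbon that carries O5. Above 2,500 cm-1 the first reaction has four modes in the reactant and four at the saddle point, the second three and two; in both the first count equals the number of bonds to hydrogen atoms; the second reaction has one such mode fewer at its saddle point and one bond to hydrogen that breaks, N1-H1; the first reaction has none fewer and none that breaks. Each drawing divides into its bonds to hydrogen and everything else, and the calculation keeps the two apart: the modes above 2,500 cm-1 move the first reaction's barrier by -0.1 and the second's by -5.3 kcal/mol: the second reaction's part is the lower by 5.2 kcal/mol; all other modes together move the first's by -2.0 and the second's by +2.0 kcal/mol. For the ring opening and the hydrogen shift read as one pair, as in 79 of 100 pairs of this kind, the reaction with a hydrogen among the atoms whose bonds form or break has the lower zero-point step; this share is counted over all pairs of the kind, and asks only which zero-point step is the lower. The modes above 2,500 cm-1 are the stretches of the bonds to hydrogen; in the second reaction the hydrogen whose bond breaks has no such stretch at the saddle point, and that stretch's zero-point energy comes off the barrier; of the 5.2 kcal/mol that the modes above 2,500 cm-1 put between the two zero-point steps, all other modes together take back 4.0 kcal/mol.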